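I start with what is drawn. The diene is `Cl/[CH:4]=[CH:2]/[CH:3]=[CH2:5]`. C4 carries a chlorine, and C5 is a plain methylene end. The other molecule is `O=C1C=CC(=O)[CH:9]=[C:8]1Cl`, a six-membered ring with two carbonyl groups. C8 carries a chlorine and sits next to one carbonyl carbon. C9 carries a hydrogen and sits next to the other carbonyl carbon. The product is `O=C1C=CC(=O)[C@@H:9]2[C@@H:4](Cl)[CH:2]=[CH:3][CH2:5][C@:8]12Cl`. I go through the bonds. C5-C8 forms. C4-C9 forms. C3-C2 rises to a double bond. C5-C3, C2-C4 and C8-C9 each drop to a single bond. The reacting atoms form a ring of six at the transition state, and its shape is exo.

How high is the climb? The forecaster reasoned that the two carbonyl groups make the ring a strong acceptor. It thought that the chlorine on the diene would help only slightly. The forecaster judged the pairing of the ends to be electronically mismatched, which should add to the barrier. A carbon with four non-hydrogen neighbours at C8 was expected to add some cost as well. For the reaction energy, the forecaster argued that turning two pi bonds into two sigma bonds should release a good deal of energy. It thought that lost conjugation in the ring and two chlorines on neighbouring centres would trim that release, but it was mistaken about where the chlorines sit: they are on C4 and C8, with C9 between them.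

I fix the convention before any number: energies are given in electronic energy at ωB97M-V/def2-TZVP//B3LYP-D3(BJ)/def2-SVP in the gas phase, unless something else is named, and a barrier is counted from the separated molecules. The saddle point comes out with a 19.3 kcal/mol barrier in electronic energy above the separated molecules at ωB97M-V/def2-TZVP//B3LYP-D3(BJ)/def2-SVP in the gas phase. On the climb, the blind forecast of 17.0 kcal/mol for the barrier in electronic energy above the separated molecules at ωB97M-V/def2-TZVP//B3LYP-D3(BJ)/def2-SVP in the gas phase lies 2.3 kcal/mol under the calculated value. Now the other side of the step. The blind forecast of -27.0 kcal/mol for the reaction energy in electronic energy between the separate, relaxed molecules of the two sides at ωB97M-V/def2-TZVP//B3LYP-D3(BJ)/def2-SVP in the gas phase lies 16.7 kcal/mol over the calculated value.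

The same saddle point has other numbers. I go kind by kind. With zero-point energy, going from electronic energy to electronic energy with zero-point energy at B3LYP-D3(BJ)/def2-SVP in the gas phase raises the barrier, counted from the separated molecules, by 1.5 kcal/mol. The enthalpy of activation is the heat content of the saddle point minus that of the starting molecules, thermal terms included. For this step, going from electronic energy to enthalpy at B3LYP-D3(BJ)/def2-SVP in the gas phase moves the barrier, counted from the separated molecules, by 0.7 kcal/mol, which counts as about the same. Free energy is next, and going from electronic energy to free energy (harmonic, 1 atm) at B3LYP-D3(BJ)/def2-SVP in the gas phase raises the barrier, counted from the separated molecules, by 15.4 kcal/mol. I change the standard state and obtain a 32.7 kcal/mol barrier in free energy (harmonic, 1 M) above the separated molecules at ωB97M-V/def2-TZVP//B3LYP-D3(BJ)/def2-SVP in the gas phase. I finish with the low modes treated separately, which leaves a 35.2 kcal/mol barrier in free energy (low modes after Grimme, 1 atm) above the separated molecules at ωB97M-V/def2-TZVP//B3LYP-D3(BJ)/def2-SVP in the gas phase.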